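In `C[Se@:7](=[O:3])[CH2:6][CH2:8]C1CCC1>>C[Se:7][OH:3].C1CC([CH:8]=[CH2:6])C1`, what does it take to make H8-O3 and to break H8-C8 and C6-Se7?

As drawn, from left to right, this step is a selenoxide syn elimination.

Let us read the molecule on the left, `C[Se@:7](=[O:3])[CH2:6][CH2:8]C1CCC1`, from its selenium atom outward. Se7 carries three drawn groups: a methyl group, O3 through a double bond, and the methylene carbon C6 through a single bond. The drawing gives Se7 a stereo mark, so this selenium is a stereocentre. C6 is joined to C8, and C8 bears two hydrogens, one of them named H8, along with a cyclobutyl group, a ring of four carbons. Follow the bonds from one reacting end to the other and you pass O3, Se7, C6, C8 and H8 in that order.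

Now take the changes one at a time. H8-C8 breaks, and H8-O3 forms, so this hydrogen passes from carbon to oxygen. C6-Se7 breaks in the same step, which parts the selenium from the carbon chain. C8-C6 rises to a double bond. Counting the bonds marked as made or broken, one forms and two break, and C8-C6 stands apart from that count as a change of order. The methyl group on Se7 and the bonds of the ring take part in none of these changes.

One molecule on the left gives two on the right. In `C[Se:7][OH:3]`, what is new is the hydrogen on O3, with the selenium now holding single bonds to oxygen and to the methyl group. In `[CH2:6]=[CH:8]C1CCC1`, what is new is the double bond between C6 and C8, a vinyl group on the ring.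

B3LYP-D3(BJ)/def2-SVP, gas phase, for energies, geometries and harmonic frequencies alike; in this class one molecule passes through the saddle point, and both barriers count from the reactant at its lowest located minimum.

Vibrations keep half a quantum each even at absolute zero: the zero-point energy; its change on the way to the saddle point goes into the barrier.

In electronic energy 19.1 kcal/mol, with zero-point energy 15.5 kcal/mol: this reaction's correction comes to -3.6 kcal/mol.

Over 69 counted reactions of the class: a median of -3.6 kcal/mol, -3.9 kcal/mol to -3.3 kcal/mol for four in five.

A margin of 0.3 kcal/mol around the electronic barrier less 3.6 kcal/mol took in at least four in five of these reactions: keep it for a further reaction.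

19.1 kcal/mol less 3.6 kcal/mol leaves 15.5 kcal/mol; computed: 15.5 kcal/mol; the gap, 0.0 kcal/mol, lies inside the margin. B3LYP-D3(BJ)/def2-SVP puts this step's electronic barrier too low: on the same geometries ωB97M-V/def2-TZVP gives 26.9 kcal/mol.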